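The bonds that have to be made and broken are read from the reaction as drawn: `FC(F)(F)c1cccc([C:1]#[N+:2][CH2-:7])c1.CN(C)[C:9]#[N:6]>>CN(C)[C:9]1=[N:6][CH2:7][N:2]=[C:1]1c1cccc(C(F)(F)F)c1`. The step drawn here, read from left to right, is a 1,3-dipolar cycloaddition of a nitrile ylide to a cyano group. Two new bonds have to be made, C1-C9 and C7-N6, and no drawn bond breaks outright. What disappears is one bond from each of two triple bonds: C9-N6 is triple on the left of the arrow and double on the right, and the carbon-nitrogen triple bond of the ylide appears as a double bond in the product. On the left stand two molecules. The nitrile ylide `[CH2-:7][N+:2]#[C:1]c1cccc(C(F)(F)F)c1` is a three-atom unit of C1, N2 and C7, with a formal positive charge on N2 and a formal negative charge on C7, its methylene end, which bears two hydrogens. At the other end of the unit, C1 bears a phenyl ring, and that ring carries a trifluoromethyl group meta to C1. The second molecule, `CN(C)[C:9]#[N:6]`, holds the cyano group, with N6 as its terminal atom and a dimethylamino group on C9. On the right stands one molecule, `CN(C)[C:9]1=[N:6][CH2:7][N:2]=[C:1]1c1cccc(C(F)(F)F)c1`, with no formal charges as drawn. The new bonds close a five-membered ring of C1, C9, N6, C7 and N2, three carbons and two nitrogens. The aryl group on C1 and the dimethylamino group on C9 stand on neighbouring ring atoms. Energies, geometries and harmonic frequencies alike come from B3LYP-D3(BJ)/def2-SVP, gas phase; in this class two molecules become one; both reaction energies are taken between the separate, relaxed molecules of the two sides, the reactant side's energy being taken off the product side's. In electronic energy the reaction energy is -68.9 kcal/mol, with zero-point energy -63.4 kcal/mol: this step's correction comes to +5.5 kcal/mol. The correction is a change in zero-point energy, the energy that every vibration keeps even at absolute zero: one molecule made from two has more vibrations than the two had together. Leaving the class aside and counting all 30,156 computed steps in which two molecules become one, none larger than 28 non-hydrogen atoms, +4.5 kcal/mol is the median correction, and from +3.4 kcal/mol to +5.6 kcal/mol lie four in five; where no class is known, the rule by the count of molecules serves: add 4.5 kcal/mol to the electronic reaction energy and keep a margin of 1.1 kcal/mol. That count is mostly of cycloadditions, though, and a whole class of any kind can lie outside its margin. Counting this class alone, 54 steps give a median correction of +5.3 kcal/mol, four in five between +5.0 kcal/mol and +5.9 kcal/mol; this step's own correction lies inside that range. The class's own rule puts the reaction energy with zero-point energy of a further step of the class at its electronic reaction energy plus 5.3 kcal/mol, margin 0.6 kcal/mol (how far that range reaches from its median: at least four in five of the counted steps stay within that margin); neither margin says how accurate a reaction energy is at this level: each measures the spread of the correction. This step by the count of molecules: -64.4 kcal/mol, against -63.4 kcal/mol from the calculation, a gap of 1.0 kcal/mol, inside the count's margin of 1.1 kcal/mol. Worked with the class's median, -68.9 kcal/mol plus 5.3 kcal/mol comes to -63.6 kcal/mol, which lies 0.2 kcal/mol from the computed -63.4 kcal/mol, inside the class's margin of 0.6 kcal/mol; of the two the class's rule lands nearer.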